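On the left of `c1cc(C(=O)c2cc(C(OCC)=O)c3ccc[n:2]n32)ccc1F.[CH3:9][Br:4]>>c1cc(C(=O)c2cc(c3n2[n+:2](ccc3)[CH3:9])C(=O)OCC)ccc1F.[Br-:4]`, N2 of the substrate is a ring nitrogen whose only two neighbours are a ring carbon bearing hydrogen and the nitrogen shared by the two fused rings. C9 of the bromomethane carries three hydrogens and Br4. The substrate's two fused rings, one of six atoms and one of five, share one nitrogen and one carbon. The five-membered ring carries the ketone group with its para-fluorophenyl ring on the carbon next to the shared nitrogen, and the ethyl ester group on the carbon next to the shared carbon. On the right, N2 is a positively charged ring nitrogen bearing C9, and Br4 stands alone as bromide. Two bonds change, both at C9: N2-C9 forms and C9-Br4 breaks. The step is a displacement of halide from an alkyl halide by the ring nitrogen of a pyridine-type heteroarene.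

Several questions are open. How long are the two bonds at the saddle point, and how far has each changed there? Which partner gives electrons? What is the barrier? For comparison, the reactant side has C9-Br4 measuring 1.94 Å at the path's start, and the product side has N2-C9 measuring 1.47 Å at the product end. The transition state shows 1.83 Å for N2-C9 and 2.58 Å for C9-Br4 at the transition state. Here GFN2-xTB supplied both the charges and the Wiberg bond orders. The computation returns a bond order of 0.51 for N2-C9 in the transition state and a bond order of 0.41 for C9-Br4. Which partner supplies the electrons for the new bond to C9? In the calculation, the substrate has given up charge at the saddle point, and the bromomethane has taken up charge at the transition state. The height of the step is the last question. The neural network potential OrbMol v2 produced structures and energies. Here barriers count from the separated molecules, as gas-phase electronic energy, except where stated. This step has a barrier that comes to 37.0 kcal/mol. The path started from a single initial conformer. The potential mimics ωB97M-V in def2-TZVPD.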